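In `O=S(=O)(c1ccccc1)[CH:7]=[N+:2]=[N-:6].CO[C:3]#[CH:4]>>CO[C:3]1=[CH:4][N:6]=[N:2][C@H:7]1S(=O)(=O)c1ccccc1`, a phenylsulfonyl group and a hydrogen atom sit on the diazo carbon C7, a methoxy group sits on the alkyne carbon C3, and a hydrogen atom sits on the alkyne carbon C4. As drawn, from left to right, this step is a 1,3-dipolar cycloaddition of a diazo compound to an alkyne. The diazo compound `[N-:6]=[N+:2]=[CH:7]S(=O)(=O)c1ccccc1` supplies a chain of three atoms, C7, N2 and N6, with the formal positive charge on the central nitrogen N2 and the formal negative charge on the terminal nitrogen N6. The alkyne `[CH:4]#[C:3]OC` supplies the two carbons C3 and C4, joined by a triple bond. Two bonds form: C7-C3 joins the carbon bearing the sulfonyl group to the carbon bearing the methoxy group, and N6-C4 joins the terminal nitrogen to the carbon bearing hydrogen. The three-atom chain and the two alkyne carbons make up one five-membered ring in the product `CO[C:3]1=[CH:4][N:6]=[N:2][C@H:7]1S(=O)(=O)c1ccccc1`, and neither nitrogen carries a formal charge there. C7-N2 drops to a single bond. C3-C4 is drawn as a double bond in the product. C7 has four single bonds in the product, to sulfur, hydrogen, N2 and C3, and the drawing gives this carbon a defined configuration. The geometries are those optimised in the gas phase, and a solvent model enters by single-point energies on them; the level is B3LYP-D3(BJ)/def2-SVP throughout, and the kind of energy is electronic; the zero of every barrier is the separated molecules. This step has a barrier of 11.0 kcal/mol in the gas phase and one of 12.3 kcal/mol in a conductor-like polarizable continuum model of toluene: a change of +1.3 kcal/mol. Among the steps counted for the class, 739 in all, the median shift of the barrier is +1.0 kcal/mol; eight of ten lie between +0.1 kcal/mol and +1.7 kcal/mol; this step, itself counted, lies within that span. For a further step that belongs to this class, to get the barrier in the conductor-like model of toluene, add 1.0 kcal/mol to the one in the gas phase, plus or minus 0.9 kcal/mol, the farthest that the span runs from its median; the margin is as wide as the shift scatters in the class and says nothing of a model's accuracy; the margin of this class is larger than half of its median shift (0.9 kcal/mol against 1.0 kcal/mol): in eight of ten counted steps the barrier shifts the same way, by +0.1 kcal/mol at one end and +1.7 kcal/mol at the other, so the class gives the direction and not the size. This step's barrier by the rule is 11.0 kcal/mol plus 1.0 kcal/mol, which is 12.0 kcal/mol; the barrier computed in the conductor-like model of toluene is 12.3 kcal/mol, and that leaves 0.3 kcal/mol, inside the margin; had nothing been added, 1.3 kcal/mol would lie between the two.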